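Start with what the drawing puts on and next to the reacting atoms, and keep the labelled reaction in front of you: `C[N+:6]([B-:3](F)(F)[CH2:8][C:5](c1ccoc1)=[CH2:4])=[CH2:9]>>C[N:6]([B:3](F)F)[CH2:9][CH2:4][C:5](c1ccoc1)=[CH2:8]`. The step drawn here, read from left to right, is a transfer of the allyl group from boron to the imine carbon within the adduct of an allylborane with an imine, over a ring of six, giving an aminoborane.

What do you find on the left? You find one molecule, with a formal plus charge on N6 and a formal minus charge on B3. Two fluorines sit on B3, and a methyl group sits on N6. C9 is a methylene end, double-bonded to N6. C8 is a methylene group between B3 and C5. C5 carries a furan ring, joined through a ring carbon that has no bond to the ring oxygen, and C4 is the methylene end of the carbon-carbon double bond at C5.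

And on the right? Again you find one molecule, this time with no formal charge on any atom, and B3 has three neighbours. Which bonds are new, and which are gone? C4-C9 forms, joining the two methylene ends of the reactant into a chain from N6 to C5. C8-B3 breaks, and the product has no bond between boron and C8. What happens to the double bonds? N6-C9 drops to a single bond, C4-C5 drops to a single bond, and C5-C8 rises to a double bond, with C8 as the methylene end of the product's alkene.

A reaction energy here is the product side's energy less the reactant side's, taken between the reactant and the product, each at its lowest located minimum; in this class one molecule becomes another; the geometries, the harmonic frequencies and the energies all come from one level, B3LYP-D3(BJ)/def2-SVP in the gas phase; the free energies refer to 298.15 K and to ideal gases at 1 atm each; by the entropy term is meant minus the temperature times the step's change of entropy: plus where entropy falls, minus where it rises. In electronic energy the reaction energy is -22.7 kcal/mol, in free energy -20.9 kcal/mol: this step's correction comes to +1.8 kcal/mol. The entropy term, taken alone, is +0.1 kcal/mol: the number of molecules does not change, so translation stays and most of rotation too; zero-point energy and thermal enthalpy account for the other +1.7 kcal/mol of the correction. For the 17,607 computed steps of whatever class in which one molecule becomes another, the largest with 26 non-hydrogen atoms, the corrections have their median at +0.1 kcal/mol; -1.6 kcal/mol to +3.1 kcal/mol holds four in five; where no class is known, the rule by the count of molecules adds nothing to the electronic reaction energy; keep a margin of 3.0 kcal/mol. Narrowed to this class (192 counted steps) the median correction is +1.5 kcal/mol and four in five fall between +0.5 kcal/mol and +2.6 kcal/mol; this step lies inside that range. The class's rule gives a further step's reaction energy in free energy as its electronic reaction energy plus 1.5 kcal/mol, and its margin is 1.1 kcal/mol, the greatest distance from the median inside that range; at least four in five of the counted steps lie within it; both margins are on the correction between the two kinds of energy, neither on the level's own error; 1.1 kcal/mol on a median correction of 1.5 kcal/mol: more than half: what the class adds for a further step is the direction of the correction more than a number. This step by the count of molecules: -22.7 kcal/mol unchanged, against -20.9 kcal/mol from the calculation, a gap of 1.8 kcal/mol, inside the count's margin of 3.0 kcal/mol. The class's rule on this step: -22.7 kcal/mol plus 1.5 kcal/mol gives -21.2 kcal/mol, which lies 0.3 kcal/mol from the computed -20.9 kcal/mol, inside the class's margin of 1.1 kcal/mol; of the two the class's rule lands nearer.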